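What barrier and what lengths of the forming bonds belong to the step `[CH:9](=[CH:7]\C(=O)N1C(C(=CCC1)Cl)=O)/C(N1CCC=C(C1=O)Cl)=O.[CH:1]1C[CH:8]=[CH:3][CH:5]=1>>C1(C(Cl)=CCCN1C([C@H:7]1[C@@H:9]([C@@H:8]2[CH:3]=[CH:5][C@H:1]1C2)C(=O)N1C(=O)C(=CCC1)Cl)=O)=O`?

On the left stands the substrate. C7 and C9 are joined by a trans double bond, and each bears a carbonyl group whose carbon is bonded to the nitrogen of a six-membered lactam ring. That ring carries a chlorine on a ring double bond and a second carbonyl group on the nitrogen. The cyclopentadiene is a five-membered ring with double bonds C1-C5 and C3-C8 and one methylene group. In the product C7 is bonded to C1 and C9 to C8, and the double bond of the former diene lies between C5 and C3. C7-C1 and C9-C8 form. C7-C9 turns into a single bond, and so do C1-C5 and C3-C8, while C5-C3 becomes double.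

Read left to right, the step is a Diels-Alder reaction.

The forecaster saw the drawings, the changing bonds, the method and what was asked, and no number. The forecaster reasoned that each lactam nitrogen would share its lone pair with two carbonyl groups. It thought that the carbonyl groups beside the alkene would be stronger acceptors than those of an ester or simple amide. The forecaster expected two such groups to lower the acceptor orbital of the alkene substantially. It argued that the cyclopentadiene would need no change of shape. The forecaster assumed that dispersion contact between the two molecules would reduce the barrier further. It pictured an early transition state for so activated a partner. The forecaster mistakenly reasoned that the carbonyl group on C9 would make C7 the more electrophilic end, though the two ends bear identical groups and are equivalent in the substrate. It expected C7-C1 to be the shorter forming bond and C9-C8 the longer one.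

A neural network potential named OrbMol v2 yielded the coordinates and energies. The potential stands in for ωB97M-V with def2-TZVPD. Energies and geometries both include a correction from a small network taught on related steps at the potential's target DFT level. Gas-phase electronic energy is meant, measured from the separate molecules.

The step has an activation barrier of 7.3 kcal/mol. The blind forecast of 8.0 kcal/mol for the barrier lies 0.7 kcal/mol over the calculated value. The path was traced from one starting conformer.

The overall step comes out with an energy change of -33.5 kcal/mol between the isolated, relaxed molecules of both sides. The two new bonds are given by C7-C1 at 1.57 Å at the product end of the path and C9-C8 at 1.57 Å at the product end of the path.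

Now the transition state. Bond orders (Wiberg) and charges are from GFN2-xTB. For the forming bonds the computation returns a C7-C1 bond order of 0.33 in the transition state and a C9-C8 bond order of 0.29. The alkene bond of the substrate shows a C7-C9 bond order of 1.42. The ring of the cyclopentadiene shows a C1-C5 bond order of 1.44, a C5-C3 bond order of 1.41 and a C3-C8 bond order of 1.46.

The distances in this structure come next, with a C7-C1 length of 2.17 Å in the transition state. The forecast of 2.19 Å for C7-C1 is 0.02 Å longer than the calculated value. The partner bond has C9-C8 of length 2.25 Å at the transition state. The guess of 2.35 Å for C9-C8 is 0.10 Å longer than the calculated value.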